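`c12c(CCCCCC1)n(c(=O)c(C(NC(C)(C(=O)[N:3]1[CH2:1][CH2:6][CH:9]([OH:5])[CH2:7][CH2:2]1)C)=[O:4])c2)CC1CCCCC1`

Starting at the cyclohexylmethyl group on the ring nitrogen of the pyridone, the walk passes the fused carbocycle and reaches the pyridone carbon carrying the amide whose carbonyl oxygen is O4. The amide nitrogen leads to a quaternary carbon bearing methyl groups, then to a further carbonyl, whose carbon is bonded to N3. N3 closes a ring through C1, C6, C9, C7 and C2, and C9 carries the hydroxyl O5-H5. The moving part is this ring, C2-C7-C9-C6-C1-N3. The motion is a piperidine ring moving out of its chair. The chair is the one in which O5 on C9 is equatorial. The source of the structures and energies is OrbMol v2 (a neural network potential).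

The forecaster read N3 as acylated and held almost flat by its carbonyl, and judged that this corner let the ring's torsions distort more readily than in a plain cyclohexane. The forecaster then saw the quaternary carbon pressing on C1 and C2, and reasoned that a twist form could splay these methylenes and recover part of that strain. The forecaster noted that the hydroxyl on C9 began equatorial, and placed O5 in a roughly isoclinal position in the twist-boat, at little steric cost. Lifted toward the amide region, O5-H5 might reach a carbonyl such as O4, the forecaster thought, but the reach looked long and floppy and earned only a token stabilisation. The forecaster pictured the barrier as a half-chair-like passage with torsions eclipsing around C7-C9-C6, helped a little by the flat nitrogen corner, and placed it just under the carbocyclic value. The forecaster took the twist-boat as a shallow minimum, its eclipsing relief only partial.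

The potential approximates ωB97M-V/def2-TZVPD. From the chair the ring goes over to a twist-boat. Gas-phase electronic energy is meant, counted from the first minimum. The chair crosses to the twist-boat over a barrier of 4.7 kcal/mol. One initial conformer underlies the barrier. Counted from the start, the final form is 1.5 kcal/mol higher. The twist-boat carries a barrier of 3.2 kcal/mol for the way back. In the chair the ring's puckering amplitude is 0.56 Å, at the saddle point 0.60 Å, in the twist-boat 0.76 Å. The angle sum at N3 is about 360° in the chair, 359° in the transition structure and about 360° in the twist-boat. In the chair the contact H5···O4 is 4.3 Å, at the transition state 1.8 Å, in the twist-boat 1.9 Å.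

The forecast of 9.5 kcal/mol for the barrier turned out 4.8 kcal/mol too high. The guess for end minus start, 4.5 kcal/mol, was 3.0 kcal/mol too high. Other ways out of this chair, and the other chair, were not computed.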